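Question: for the rearrangement `c1coc([C:9]([CH2:1][CH2:6][CH:7]=[CH2:5])=[CH2:4])n1>>c1coc([C:9](=[CH2:1])[CH2:4][CH2:5][CH:7]=[CH2:6])n1`, through a boat-shaped ring of six reacting atoms, where along the path do the bonds change, where does the transition state lie, and how high is the barrier?

Begin with what the drawing shows. The reactant `C=CCCC(=C)c1ncco1` carries two alkene units joined by a chain of two methylene groups. C9 is the carbon that bears the oxazole ring. It is doubly bonded to the methylene end C4 and singly bonded to the methylene carbon C1. C1 is joined to C6, C6 to C7, and C7 is doubly bonded to the methylene end C5. The chain from C4 through C9, C1, C6 and C7 to C5 holds the six reacting atoms. The oxazole ring sits on C9 alone, and C9 is part of neither the bond that is made nor the bond that is given up.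

The bond changes read as follows. C5-C4 forms and C6-C1 breaks. C1-C9 rises to a double bond and C7-C6 rises to a double bond. C9-C4 drops to a single bond and C5-C7 drops to a single bond. The product `C=CCCC(=C)c1ncco1` is the same compound as the reactant, with the oxazole ring still on C9.

What would one expect from these structures alone? The forecaster reasoned that a product identical with the reactant should leave the path without a pull toward either end, so the transition state was expected to be central. The forecaster argued that the boat shape would cost energy compared with the chair. It reasoned that the conjugating ring on C9 should give some of that back. Since the oxazole ring stands on no atom of the two sigma bonds, the forecaster expected the two bonds to change together. It expected one stage as well, with no intermediate.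

Now the calculation. On conventions, the level is B3LYP-D3(BJ)/def2-SVP in the gas phase and the energies are given in electronic energy, unless something else is named; a barrier is counted from the minimum at the reactant end of the path. In what comes next, by bond order is meant the Wiberg bond order in the IAO basis, by charge the IAO charge.

Walk the path from the reactant end and look at the two sigma bonds. At the start of the stretch, 3% into the stretch of the path in which the bonds change, the electronic energy at B3LYP-D3(BJ)/def2-SVP in the gas phase stands at 17.5 kcal/mol above the minimum at the reactant end of the path; C5-C4 is 2.59 Å long (bond order 0.05), C6-C1 is 1.64 Å long (0.92).

The next thing to ask about is the top of the path. There the calculation finds a 37.3 kcal/mol barrier in electronic energy above the minimum at the reactant end of the path at B3LYP-D3(BJ)/def2-SVP in the gas phase. A single-point energy on the same geometries yields a 43.1 kcal/mol barrier in electronic energy above the minimum at the reactant end of the path at ωB97M-V/def2-TZVP//B3LYP-D3(BJ)/def2-SVP in the gas phase. On the height, the blind forecast of 38.0 kcal/mol for the barrier in electronic energy above the minimum at the reactant end of the path at B3LYP-D3(BJ)/def2-SVP in the gas phase was 0.7 kcal/mol too high, which counts as a hit.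

As to where the top lies, the blind forecast that the transition state would be central holds: judged by how far the bond changes have come, the transition state is central.

Now move on toward the product end of the path and look at the sigma bonds again. Here, 96% into the stretch of the path in which the bonds change, the electronic energy at B3LYP-D3(BJ)/def2-SVP in the gas phase stands at 16.6 kcal/mol above the minimum at the reactant end of the path; C5-C4 is 1.65 Å long (bond order 0.91), C6-C1 is 2.57 Å long (0.05).

Two questions on the course of the path remain. The blind forecast that the path would run in one stage holds: along the path the bonds change in one stage. Concerning the sequence of C6-C1 and C5-C4, the forecast that the two bonds would change together along the path is left without a verdict here.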